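The question is how the dipole `C=[N+]([CH2-])C` and the alkene `CCOC=C(C)C` combine along their two rival paths, exo and endo, and what distinguishes the two transition states.

Both paths start from these same two molecules and follow one reaction as drawn, `C[N+:6](=[CH2:8])[CH2-:7].CCO[CH:2]=[C:1](C)C>>CCO[C@H:2]1[CH2:8][N:6](C)[CH2:7][C:1]1(C)C`. The dipole has a formal positive charge on N6, which bears a methyl group and a double bond to C8, and a formal negative charge on C7, a methylene end. In the alkene, C2 bears the ethoxy group and one hydrogen, and its double bond runs to C1, which bears two methyl groups. On either path C8-C2 forms and C7-C1 forms, two new bonds in all. C8-N6 drops to a single bond, and C2-C1 drops to a single bond. N6 stays linked to both C7 and C8, so a ring of five atoms closes: N6, C7, C1, C2 and C8. The fork lies in the name of the path: exo or endo, with the ethoxy group as the reference group. The drawn products are mirror images, with `CCO[C@H]1CN(C)CC1(C)C` on the exo path and `CCO[C@@H]1CN(C)CC1(C)C` on the endo path, but the configuration drawn at C2 is arbitrary, as each path gives both enantiomers.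

Three questions stay open. How far apart are the reacting atoms at each transition state, and which new bond has come further? How high is each barrier? And in what do the two transition states differ?

Progress along a bond is judged by its order, and the bond orders are of Wiberg's kind, in the IAO basis, at B3LYP-D3(BJ)/def2-SVP. Take the exo path. Its saddle point shows 2.53 Å for C8-C2 and 2.36 Å for C7-C1 at the exo transition state. C7-C1 and C8-C2 are about equally far along at the exo transition state. The saddle point of the endo path shows 2.40 Å for C8-C2 and 2.46 Å for C7-C1 at the endo transition state. C8-C2 and C7-C1 are about equally far along at the endo transition state. Where do these two structures stand between the separate molecules and the finished ring? The transition state is early in both paths. The two paths are about the same in the mean share of their change in bond order that the two forming bonds have made and the synchronicity, all at the transition state.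

The energies come next. Unless something else is named, barriers are counted from the separated molecules and given in electronic energy, in the gas phase, at ωB97M-V/def2-TZVP//B3LYP-D3(BJ)/def2-SVP. For the finished rings, the reaction energy in electronic energy between the separate, relaxed molecules of the two sides at ωB97M-V/def2-TZVP//B3LYP-D3(BJ)/def2-SVP in the gas phase on the exo path, -71.4 kcal/mol, and that on the endo path, -71.4 kcal/mol, are about the same. Turning to the climb to the saddle points, going from the exo path to the endo path raises the barrier in electronic energy above the separated molecules at ωB97M-V/def2-TZVP//B3LYP-D3(BJ)/def2-SVP in the gas phase by 1.1 kcal/mol, from 4.0 kcal/mol to 5.1 kcal/mol. The exo path is favoured over the endo path, of the paths computed.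

What separates the two transition states, given that they make the same bonds? Start with C8-C2, the new bond at the carbon that bears the ethoxy group. C8-C2 at the endo transition state, 2.40 Å, is shorter than that bond at the exo transition state, 2.53 Å. Then comes C7-C1, the new bond at the carbon that bears the two methyl groups. C7-C1 at the endo transition state, 2.46 Å, is longer than that bond at the exo transition state, 2.36 Å. Within each structure, which of the two distances is the greater? On the exo path, C8-C2 at the exo transition state, 2.53 Å, is longer than C7-C1, 2.36 Å. On the endo path, C7-C1 at the endo transition state, 2.46 Å, is longer than C8-C2, 2.40 Å. Does the barrier go along with the C8-C2 distance at the transition state?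

In this pair the lower barrier in electronic energy above the separated molecules at ωB97M-V/def2-TZVP//B3LYP-D3(BJ)/def2-SVP in the gas phase goes with the longer C8-C2 distance at the transition state.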